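Which bonds have to be made and broken between the labelled atoms in `C[SiH:4](C)[O:3]/[CH:5]=[CH:2]\[C:9](C1OCCO1)=[O:6]>>C[SiH:4](C)[O:6]/[C:9](C1OCCO1)=[CH:2]\[CH:5]=[O:3]`?

As drawn, from left to right, this step is a 1,5-shift of a silyl group between the two oxygens of a silyl enol ether of a 1,3-dicarbonyl compound.

O6-Si4 is the new bond, and O3-Si4 is the bond that breaks: Si4 passes from O3 to O6. Let us start with the reactant. Si4 carries two methyl groups and one hydrogen, and O3 is the one oxygen bonded to it. O3 is bonded to C5, a carbon with one hydrogen, and C5 is joined by a double bond to C2, which also has one hydrogen. As drawn, O3 and C9 stand on the same side of that double bond. C9 is the carbonyl carbon of a ketone, and O6 is its oxygen. The remaining substituent on C9 is a dioxolane ring of three carbons and two oxygens, attached through the carbon between those two oxygens.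

Now the product. C5-O3 rises to a double bond, and C5 becomes an aldehyde carbon. C2-C5 drops to a single bond, C9-C2 rises to a double bond, and O6-C9 drops to a single bond. As drawn, O6 and C5 stand on the same side of the new double bond.

No structure was relaxed in a solvent model: each such model acts on the gas-phase geometries as they are; as its zero a barrier has the reactant at its lowest located minimum; one level serves throughout, B3LYP-D3(BJ)/def2-SVP, and the energies are electronic. From a conductor-like polarizable continuum model of acetonitrile to the SMD (solvation model based on density) continuum model of acetonitrile this step's barrier goes from 8.8 kcal/mol to 8.4 kcal/mol; that makes a shift of -0.4 kcal/mol. Across the 171 steps counted in this class, this change of model moves the barrier by -0.2 kcal/mol in the median; -0.3 kcal/mol to -0.2 kcal/mol covers eight of ten steps; this step belongs to those counted and lies below that span. Should a further step of the class come up, take 0.2 kcal/mol off its barrier in the conductor-like model of acetonitrile to estimate the one in the SMD model of acetonitrile; that estimate has a margin of 0.1 kcal/mol, the farthest that the span runs from its median; that margin is on the change of model alone. This step's barrier by the rule is 8.8 kcal/mol less 0.2 kcal/mol, which is 8.6 kcal/mol; the barrier computed in the SMD model of acetonitrile is 8.4 kcal/mol; the two lie 0.2 kcal/mol apart, outside the margin; the barrier in the conductor-like model of acetonitrile, left as it is, lies 0.4 kcal/mol from the value computed in the SMD model of acetonitrile.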